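`C[N:4](CN)[O:3][CH3:7]`

C7-N4 forms and C7-O3 breaks in the reaction `C[N:4](CN)[O:3][CH3:7]>>C[N+:4](CN)([O-:3])[CH3:7]`. In this step a carbon-nitrogen bond forms and a carbon-oxygen bond breaks; the steps of its class, steps that start from one molecule, taken from two public data sets and computed anew, all share this pattern of bonds between the same elements. Membership goes by the changing bonds and by which of them share an atom, not by what else the molecule bears; the largest member has 10 non-hydrogen atoms. The reactant, `C[N:4](CN)[O:3][CH3:7]`, is a neutral open-chain molecule of six non-hydrogen atoms and has no ring. Its centre is the tertiary nitrogen N4, which carries three substituents through single bonds: an unlabelled methyl group, an aminomethyl group and the oxygen O3. The aminomethyl group is attached to N4 through its methylene carbon and ends in a primary amine nitrogen. O3 is divalent, bonded to N4 on one side and to the methyl carbon C7 on the other, and this makes the oxygen and C7 a methoxy group on nitrogen. C7 bears three hydrogens and has O3 as its sole non-hydrogen neighbour. In the same step the methyl group passes from O3 to N4. The product, `C[N+:4](CN)([O-:3])[CH3:7]`, is an amine oxide: N4 now bears four substituents, two of them methyl groups, and a formal positive charge, while O3 is bonded to N4 alone and bears a formal negative charge. Gas phase, electronic energies, barriers from the minimum at the reactant end of the path; the geometries come from B3LYP-D3(BJ)/def2-SVP. From M06-2X/def2-TZVP to ωB97M-V/def2-TZVP this step's barrier goes from 73.7 kcal/mol to 71.4 kcal/mol: by -2.3 kcal/mol. Among the 120 steps of its class computed alike the median move is -2.3 kcal/mol; between -3.1 kcal/mol and -0.2 kcal/mol lie eight of ten: this step lies inside that span. Take the barrier at M06-2X/def2-TZVP of a next step computed alike and add the median of its class; the barrier at ωB97M-V/def2-TZVP should lie within 2.1 kcal/mol of that: the sum lay that near in eight of ten or more of the steps counted. Taken as it is, this step's barrier at M06-2X/def2-TZVP misses the one at ωB97M-V/def2-TZVP by 2.3 kcal/mol; once the median is added the distance is 0.0 kcal/mol (the sum: 71.4 kcal/mol): within the allowance. This step belongs to the 120 steps counted.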